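Start with what is drawn. The diene `[CH2:7]=[CH:4]/[CH:8]=[CH:3]/F` carries a fluorine on its end carbon C3, and its other end, C7, is a plain methylene group. The alkene partner `[CH2:2]=[CH:6]C(=O)N(C)C` has the dimethylamide carbonyl attached to C6, and C2 is an unsubstituted methylene end. To reach `CN(C)C(=O)[C@H:6]1[CH2:7][CH:4]=[CH:8][C@@H:3](F)[CH2:2]1`, C7-C6 forms and C3-C2 forms. In the same step C4-C8 rises to a double bond, while C7-C4, C8-C3 and C6-C2 each drop to a single bond. The reacting atoms form a ring of six at the transition state, which is endo and has the amide carbonyl s-cis to the reacting C6-C2 double bond.

How high is the climb? The forecaster reasoned that the amide carbonyl pulls electron density out of the alkene and that the diene would act as the richer partner. It reasoned that the nitrogen lone pair competes for the carbonyl, so the dimethylamide should help less than an ester or an aldehyde would. The fluorine was expected to add nothing much electronically. For the reaction energy, the forecaster argued that trading two pi bonds for two sigma bonds should pay off strongly, and that the lost conjugation between amide and alkene would take a small part of it back.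

A convention before any number: unless something else is named, an energy here is an electronic energy at ωB97M-V/def2-TZVP on geometries from B3LYP-D3(BJ)/def2-SVP in the gas phase, and a barrier is counted from the separated molecules. On that footing the calculation gives a barrier of 16.8 kcal/mol in electronic energy above the separated molecules at ωB97M-V/def2-TZVP//B3LYP-D3(BJ)/def2-SVP in the gas phase. On the height of this climb, the blind forecast of 22.0 kcal/mol for the barrier in electronic energy above the separated molecules at ωB97M-V/def2-TZVP//B3LYP-D3(BJ)/def2-SVP in the gas phase lies 5.2 kcal/mol over the calculated value. The product side comes out with a -48.9 kcal/mol reaction energy in electronic energy between the separate, relaxed molecules of the two sides at ωB97M-V/def2-TZVP//B3LYP-D3(BJ)/def2-SVP in the gas phase. The blind forecast of -36.0 kcal/mol for the reaction energy in electronic energy between the separate, relaxed molecules of the two sides at ωB97M-V/def2-TZVP//B3LYP-D3(BJ)/def2-SVP in the gas phase lies 12.9 kcal/mol over the calculated value.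

That barrier is one of several correct numbers for the same saddle point. Take the kind of energy in turn. With the vibrational ground level included, going from electronic energy to electronic energy with zero-point energy at B3LYP-D3(BJ)/def2-SVP in the gas phase raises the barrier, counted from the separated molecules, by 1.9 kcal/mol. For the thermal step, going from electronic energy to enthalpy at B3LYP-D3(BJ)/def2-SVP in the gas phase moves the barrier, counted from the separated molecules, by 0.9 kcal/mol, which counts as about the same. The free energy is a different matter, and the same saddle point then shows a barrier of 32.5 kcal/mol in free energy (harmonic, 1 atm) above the separated molecules at ωB97M-V/def2-TZVP//B3LYP-D3(BJ)/def2-SVP in the gas phase. Treating the soft vibrations separately leads to a barrier of 32.8 kcal/mol in free energy (low modes after Grimme, 1 atm) above the separated molecules at ωB97M-V/def2-TZVP//B3LYP-D3(BJ)/def2-SVP in the gas phase. The standard state of a free energy for dissolved species is a fixed reference concentration of one mole per litre in place of a reference gas pressure. Quoted for that state, the harmonic value is a barrier of 30.6 kcal/mol in free energy (harmonic, 1 M) above the separated molecules at ωB97M-V/def2-TZVP//B3LYP-D3(BJ)/def2-SVP in the gas phase.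

The other choice is where the counting starts. The two partners can first settle into a complex, and from there the saddle point has a barrier of 19.5 kcal/mol in electronic energy above the complex of the two partners at ωB97M-V/def2-TZVP//B3LYP-D3(BJ)/def2-SVP in the gas phase. In free energy, the same starting point brings a barrier of 24.0 kcal/mol in free energy (harmonic, 1 atm) above the complex of the two partners at ωB97M-V/def2-TZVP//B3LYP-D3(BJ)/def2-SVP in the gas phase. At the level of the geometries, counted from the complex of the two partners the barrier in electronic energy at B3LYP-D3(BJ)/def2-SVP in the gas phase is 4.0 kcal/mol higher than counted from the separated molecules. One caution: in a basis of this size each partner borrows the other's basis functions once the two are close, which lowers the complex and the transition state by a few kcal/mol against the separated molecules (basis-set superposition).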